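What barrier and what transition state belong to the step `c1ccc([N-:2][N+:1]#[CH:7])cc1.C[C:4]#[C:9]Br>>C[c:4]1[n:2](-c2ccccc2)[n:1][cH:7][c:9]1Br`?

At first sight the forecaster reasoned that C7 should be the electron-rich carbon terminus of a linear dipole. The step drawn here, read from left to right, is a 1,3-dipolar cycloaddition of a nitrile imine to an alkyne. Partner A is `[CH:7]#[N+:1][N-:2]c1ccccc1`, which bears N1, N2 and C7, and partner B is `C[C:4]#[C:9]Br`, which bears C4 and C9. The product is `C[c:4]1[c:9](Br)[cH:7][n:1][n:2]1-c1ccccc1`, a five-membered ring of N1, N2, C4, C7 and C9, with the phenyl group on N2, the methyl group on C4 and bromine on C9. Two bonds form, C7-C9 and N2-C4.

The forecaster argued that the carbon next to bromine should be the better acceptor for C7. It reasoned that C4 should be the more electron-rich carbon of partner B and should pair with the less nucleophilic terminus N2. From that pairing it concluded that C7-C9 should be well advanced at the transition state and that N2-C4 should lag. The forecaster expected a distance for C7-C9 shorter than the one for N2-C4. The forecaster thought that closing the ring should release a great deal of energy, so the transition state should lie early. The forecaster judged that partner A should be a reactive dipole and that bromine should activate partner B only mildly. From those judgements it inferred the height of its barrier.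

Now the height of the step. Unless something else is named, an energy here is an electronic energy at ωB97M-V/def2-TZVP on geometries from B3LYP-D3(BJ)/def2-SVP in the gas phase and a barrier is counted from the separated molecules. The calculation first gives a 5.7 kcal/mol barrier in electronic energy above the separated molecules at B3LYP-D3(BJ)/def2-SVP in the gas phase. Next comes a 9.2 kcal/mol barrier in electronic energy above the separated molecules at ωB97M-V/def2-TZVP//B3LYP-D3(BJ)/def2-SVP in the gas phase. The blind forecast of 13.5 kcal/mol for the barrier in electronic energy above the separated molecules at ωB97M-V/def2-TZVP//B3LYP-D3(BJ)/def2-SVP in the gas phase turned out 4.3 kcal/mol too high. The step as a whole comes to a reaction energy of -113.1 kcal/mol in electronic energy between the separate, relaxed molecules of the two sides at ωB97M-V/def2-TZVP//B3LYP-D3(BJ)/def2-SVP in the gas phase. The path has a single stage.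

The next question is what it costs to reshape the two molecules. Reaching the saddle point takes 8.3 kcal/mol of electronic energy to distort partner A into its transition-state shape at B3LYP-D3(BJ)/def2-SVP in the gas phase. The second cost is 7.3 kcal/mol of electronic energy to distort partner B into its transition-state shape at B3LYP-D3(BJ)/def2-SVP in the gas phase. Against these stands an electronic interaction energy of -10.0 kcal/mol between the two distorted partners at the transition state at B3LYP-D3(BJ)/def2-SVP in the gas phase.

What do the new bonds measure at the saddle point? The optimised structure has C7-C9 measuring 2.28 Å at the transition state. The forecast of 2.18 Å for C7-C9 turned out 0.10 Å too short, which counts as a hit. The second new bond shows N2-C4 measuring 2.65 Å. The forecast of 2.48 Å for N2-C4 turned out 0.17 Å too short. The closed ring has C7-C9 measuring 1.42 Å at the product end of the path and N2-C4 measuring 1.38 Å.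

The bonds themselves come next. Bond orders are Wiberg bond orders in the IAO basis and charges are IAO charges, at B3LYP-D3(BJ)/def2-SVP. The saddle point has C7-C9 with a bond order of 0.23 at the transition state and N2-C4 with a bond order of 0.13. The bonds already present in the partners show N1-N2 with a bond order of 1.42, C7-N1 with a bond order of 2.16 and C9-C4 with a bond order of 2.56. How far has each new bond come? C7-C9 has made 17% of its change in bond order, and N2-C4 has made 10% of its change in bond order. On average the two forming bonds stand at 14% of their change in bond order. The blind forecast that the transition state would be early holds: this is an early transition state.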